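`CS(=O)(=O)/[CH:8]=[CH:1]/[CH:7]=[CH2:9].C=C[CH:3]=[O:2]`

Six atoms carry every change in this step, and at the saddle point they close an endo ring of six: C9, C7, C1 and C8 of the diene, C3 and O2 of the aldehyde. The whole step is `CS(=O)(=O)/[CH:8]=[CH:1]/[CH:7]=[CH2:9].C=C[CH:3]=[O:2]>>C=C[C@H:3]1[CH2:9][CH:7]=[CH:1][C@@H:8](S(C)(=O)=O)[O:2]1`. The diene `CS(=O)(=O)/[CH:8]=[CH:1]/[CH:7]=[CH2:9]` bears its methylsulfonyl group on C8, while C9 is a plain methylene end. The partner `C=C[CH:3]=[O:2]` reacts through its carbonyl group, and its vinyl group stays as drawn.

What has to happen can be read from the structures. C9-C3 forms and C8-O2 forms, two new bonds. C7-C1 rises to a double bond. C9-C7 drops to a single bond, C1-C8 drops to a single bond, and C3-O2 drops to a single bond. The product `C=C[C@H]1CC=C[C@@H](S(C)(=O)=O)O1` keeps the sulfonyl group on the carbon next to the ring oxygen.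

Before any height is quoted, what must be known about it? The convention comes before the number: the level is B3LYP-D3(BJ)/def2-SVP in the gas phase and the energies are given in electronic energy, unless something else is named; a barrier is counted from the separated molecules. All structures, saddle point and minima alike, were optimised there; each other level re-evaluates the energy on them. How far does the barrier of this one step differ when the level is exchanged?

Begin with the level nearest in name: going from B3LYP-D3(BJ)/def2-SVP to B3LYP-D3(BJ)/def2-TZVP//B3LYP-D3(BJ)/def2-SVP, in electronic energy in the gas phase, raises the barrier, counted from the separated molecules, by 6.6 kcal/mol. Next comes a second family of levels, where going from B3LYP-D3(BJ)/def2-SVP to PBE0-D3(BJ)/def2-SVP//B3LYP-D3(BJ)/def2-SVP, in electronic energy in the gas phase, lowers the barrier, counted from the separated molecules, by 2.0 kcal/mol. For its companion, going from B3LYP-D3(BJ)/def2-SVP to PBE0-D3(BJ)/def2-TZVP//B3LYP-D3(BJ)/def2-SVP, in electronic energy in the gas phase, raises the barrier, counted from the separated molecules, by 3.3 kcal/mol. Then a third name: going from B3LYP-D3(BJ)/def2-SVP to M06-2X/6-31G(d)//B3LYP-D3(BJ)/def2-SVP, in electronic energy in the gas phase, raises the barrier, counted from the separated molecules, by 2.9 kcal/mol. And for the remaining one, going from B3LYP-D3(BJ)/def2-SVP to ωB97M-V/def2-TZVP//B3LYP-D3(BJ)/def2-SVP, in electronic energy in the gas phase, raises the barrier, counted from the separated molecules, by 7.8 kcal/mol.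

Shifts alone leave the heights open. What does each level give for the barrier itself? The starting value is a barrier of 18.0 kcal/mol in electronic energy above the separated molecules at B3LYP-D3(BJ)/def2-SVP in the gas phase. Its companion is a barrier of 24.6 kcal/mol in electronic energy above the separated molecules at B3LYP-D3(BJ)/def2-TZVP//B3LYP-D3(BJ)/def2-SVP in the gas phase. The second family yields a barrier of 15.9 kcal/mol in electronic energy above the separated molecules at PBE0-D3(BJ)/def2-SVP//B3LYP-D3(BJ)/def2-SVP in the gas phase. Beside it stands a barrier of 21.3 kcal/mol in electronic energy above the separated molecules at PBE0-D3(BJ)/def2-TZVP//B3LYP-D3(BJ)/def2-SVP in the gas phase. The third entry is a barrier of 20.8 kcal/mol in electronic energy above the separated molecules at M06-2X/6-31G(d)//B3LYP-D3(BJ)/def2-SVP in the gas phase. The series closes with a barrier of 25.8 kcal/mol in electronic energy above the separated molecules at ωB97M-V/def2-TZVP//B3LYP-D3(BJ)/def2-SVP in the gas phase.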